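A: Read the drawing first. `CC(=O)C(C)(C)[c:1]1[n:2][s:9][c:4](=O)[o:5]1` holds a five-membered ring of carbon, nitrogen, sulfur, carbon and oxygen, with a carbonyl on the second ring carbon. The other ring carbon, C1, carries a carbon with two methyl groups, and that carbon bears the acetyl group.

B: And the partner?

A: `COC(OC)C(C)(C)[c:1]1[n:2][s:9][c:4](=O)[o:5]1` has the same ring and the same dimethyl carbon, with a dimethoxymethyl group in place of the acetyl group. The varied group stands on no reacting atom and on no ring atom. The dimethyl carbon lies between it and C1.

B: What happens to the ring?

A: The reaction as drawn is `CC(=O)C(C)(C)[c:1]1[n:2][s:9][c:4](=O)[o:5]1>>CC(=O)C(C)(C)[C:1]#[N+:2][S-:9].O=[C:4]=[O:5]`. C1-O5 and S9-C4 break, carbon dioxide leaves, and the drawn product has a triple bond between C1 and N2. The dimethoxymethyl member is drawn the same way.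

B: What would one expect from the structures alone?

A: The forecaster reasoned that the saturated carbon would insulate both groups from the ring. It reasoned that only an inductive effect would remain, attenuated through that carbon. It expected the two barriers to come out about the same, with a small residual in favour of the dimethoxymethyl member. What follows is electronic energy at ωB97M-V/def2-TZVP on geometries from B3LYP-D3(BJ)/def2-SVP in the gas phase wherever nothing else is named, with each barrier counted from the reactant at its lowest located minimum. The blind forecast that the two barriers would come out about the same does not hold: the barrier in electronic energy above the reactant at its lowest located minimum at ωB97M-V/def2-TZVP//B3LYP-D3(BJ)/def2-SVP in the gas phase for the dimethoxymethyl member, 36.6 kcal/mol, is lower than that for the acetyl member, 38.8 kcal/mol. On the gap itself, the blind forecast of 0.4 kcal/mol for the gap between the two barriers in electronic energy above the reactant at its lowest located minimum at ωB97M-V/def2-TZVP//B3LYP-D3(BJ)/def2-SVP in the gas phase came out 1.8 kcal/mol too small.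

B: Read from one member to the other?

A: The barrier in electronic energy above the reactant at its lowest located minimum at ωB97M-V/def2-TZVP//B3LYP-D3(BJ)/def2-SVP in the gas phase of the dimethoxymethyl member lies 2.2 kcal/mol below that of the acetyl member.

B: Now the transition states. Where do you look?

A: Start at C1, the ring atom that carries the dimethyl carbon. C1-O5 breaks there, and S9-C4 is the other bond to look at. The acetyl member shows C1-O5 at 2.07 Å and S9-C4 at 2.17 Å at the transition state of the acetyl member. The dimethoxymethyl member shows C1-O5 at 2.08 Å and S9-C4 at 2.14 Å at the transition state of the dimethoxymethyl member.

B: And how far has each bond come?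

A: Bond orders are Wiberg bond orders in the IAO basis, at B3LYP-D3(BJ)/def2-SVP. The two members are about the same in the C1-O5 distance, the share of its change in bond order that C1-O5 has made and the share of its change in bond order that S9-C4 has made, all at the transition state.

B: How do the two bonds stand within each member?

A: At the transition state of the acetyl member, S9-C4 is less advanced than C1-O5. Likewise, at the transition state of the dimethoxymethyl member, S9-C4 is less advanced than C1-O5. Along the path, the transition state is late in both members.

B: Where does the step end?

A: The reaction energy in electronic energy between the separate, relaxed molecules of the two sides at ωB97M-V/def2-TZVP//B3LYP-D3(BJ)/def2-SVP in the gas phase for the acetyl member, 22.3 kcal/mol, and that for the dimethoxymethyl member, 21.3 kcal/mol, are about the same.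

B: And on the method that supplied the geometries?

A: The barrier in electronic energy above the reactant at its lowest located minimum at B3LYP-D3(BJ)/def2-SVP in the gas phase for the dimethoxymethyl member, 30.0 kcal/mol, is lower than that for the acetyl member, 32.1 kcal/mol.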